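The forecaster could see the two drawn structures, the list of bonds that change, and the method and medium that were asked for; no energy, no length and no bond order of the calculation was available to it. The reactant is `[H]/[O+:8]=[C-:7]\[CH:5](N=C)[C:4](=C)N` and the product is `C=N/[CH:5]=[C:7](/[OH:8])[C:4](=C)N`. As drawn, C7 carries a formal negative charge and O8 a formal positive one. C7 is bonded to O8 and to C5, and C5 bears one hydrogen atom, the methyleneamino group and, through C4, the aminovinyl group. In the step the bond C4-C5 breaks and the bond C7-C4 forms, so the aminovinyl group moves from C5 to the neighbouring carbon. In the drawn product O8 is a plain hydroxyl oxygen on C7, and C7 and C5 are joined by a double bond.

The forecaster pictured the reactant as a singlet hydroxycarbene and the step as a shift of the aminovinyl group onto the carbene carbon. It reasoned that shifts of this kind would cost little on a bare carbene. It argued that lone-pair donation from the hydroxyl group should stabilise the carbene and should thereby make the barrier higher. Against this, the forecaster thought that the amino nitrogen would push electron density toward the migrating carbon, so that the group should bridge the two carbons easily; that premise is probably mistaken, since an enamine nitrogen mainly enriches the far carbon of the double bond. The forecaster expected a conjugated product and therefore a strongly exothermic step. From that exothermicity the forecaster inferred that the transition state should be early. The breaking bond was expected to be stretched yet still largely intact, and the forming bond was expected to be still long.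

Geometry comes first. At the saddle point C4, C5 and C7 form a three-membered ring, with O8 outside it. On the side of the breaking bond, the optimised structures show C4-C5 measuring 1.53 Å at the reactant end of the path and C4-C5 measuring 1.78 Å at the transition state. The forecast of 1.85 Å for C4-C5 was 0.07 Å too long, which counts as a hit. For the new bond, the same saddle point has C7-C4 measuring 1.74 Å, to be set beside C7-C4 measuring 1.48 Å at the product end of the path. On this distance, the blind forecast of 2.10 Å for C7-C4 at the transition state was 0.36 Å too long.

The next question is how far the bonds have changed, and a convention is needed for it: by bond order is meant the Wiberg bond order in the IAO basis, by charge the IAO charge, at B3LYP-D3(BJ)/def2-SVP. The migrating carbon is tied to its two neighbours by a C7-C4 bond order of 0.58 at the transition state and a C4-C5 bond order of 0.55. In terms of progress, the two forming and breaking bonds have made 48% of their change in bond order on average. As to where the saddle point lies along the path, the blind forecast that the transition state would be early does not hold: the saddle point is central.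

Energies remain, and their convention is stated once: what follows is electronic energy at ωB97M-V/def2-TZVP on geometries from B3LYP-D3(BJ)/def2-SVP in the gas phase wherever nothing else is named, with each barrier counted from the minimum at the reactant end of the path. The calculation gives a reaction energy of -51.4 kcal/mol in electronic energy between the minima at the two ends of the path at ωB97M-V/def2-TZVP//B3LYP-D3(BJ)/def2-SVP in the gas phase. The climb to the three-membered ring comes out as a barrier in electronic energy above the minimum at the reactant end of the path at ωB97M-V/def2-TZVP//B3LYP-D3(BJ)/def2-SVP in the gas phase that comes to 24.4 kcal/mol. The blind forecast of 18.0 kcal/mol for the barrier in electronic energy above the minimum at the reactant end of the path at ωB97M-V/def2-TZVP//B3LYP-D3(BJ)/def2-SVP in the gas phase was 6.4 kcal/mol too low.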